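The bonds to be made and broken are named by the atom labels of this reaction: `N#Cc1cccc([C@H:5]2[CH:2]=[CH:1][CH2:7][N:4]=[N:6]2)c1>>N#Cc1cccc(/[CH:5]=[CH:2]\[CH:1]=[CH2:7])c1.[N:4]#[N:6]`. As drawn, from left to right, this step is a retro-Diels-Alder loss of dinitrogen from a 3,6-dihydropyridazine to a diene.

The reactant is a six-membered ring of four carbons and two nitrogens, running C5, C2, C1, C7, N4, N6 and back to C5. It holds two double bonds as drawn: C2-C1, between two carbons with one hydrogen each, and N4-N6, between two nitrogens that bear neither hydrogen nor substituent. C5 and C7 are the two saturated ring carbons, each bonded to one nitrogen and to one carbon of the alkene. C7 is a methylene with two hydrogens. C5 is a stereocentre with one hydrogen and an aryl group, a phenyl ring with a cyano group meta to the ring carbon bonded to C5.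

Two bonds break, C5-N6 and C7-N4, and these are the two links between the nitrogen pair and the carbon chain. The ring opens at both, and every other change lies between atoms already bonded. N4-N6 rises to a triple bond, which makes that pair dinitrogen. In the chain of four carbons, C5-C2 rises to a double bond, C1-C7 rises to a double bond, and C2-C1 drops to a single bond. The product is an open-chain diene in which C5 bears the aryl group and one hydrogen, and C7 is a methylene end. Its C5-C2 double bond is drawn with the aryl group and C1 on the same side. The bonds of the cyano group and of the aromatic ring stay as drawn in both structures.

Both barriers count from the reactant at its lowest located minimum, at B3LYP-D3(BJ)/def2-SVP in the gas phase, with geometries and harmonic frequencies of that level; in this class one molecule passes through the saddle point. Zero-point energy is what a molecule's vibrations keep at absolute zero; a barrier takes in its change from starting point to saddle point. 8.6 kcal/mol in electronic energy, 6.9 kcal/mol with zero-point energy: a correction of -1.7 kcal/mol. 337 reactions of the class are counted: their median correction is -1.8 kcal/mol, and four of five run from -2.0 kcal/mol to -1.6 kcal/mol. A margin of 0.2 kcal/mol around the electronic barrier less 1.8 kcal/mol took in at least four in five of these reactions: keep it for a further reaction. Here: 8.6 kcal/mol less 1.8 kcal/mol leaves 6.8 kcal/mol, against 6.9 kcal/mol computed: 0.1 kcal/mol apart, inside the margin.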